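Read from `C[C@@:5]1([CH:7]=O)[CH:6]=[CH:3][CH:9]=[C:2]1Cl>>C[C:5]1=[C:2](Cl)[CH:9]=[CH:3][C@H:6]1[CH:7]=O`, the bond to be made is C7-C6 and the bond to be broken is C7-C5. The step drawn here, read from left to right, is a [1,5]-sigmatropic shift of an acyl group around a cyclopentadiene ring.

The reactant is built on a five-membered carbon ring, running through C5, C6, C3, C9 and C2 and closing back to C5. C5 is the one saturated ring atom. It is a quaternary carbon and the stereocentre of the reactant, with four carbon neighbours: the ring atoms C6 and C2, the carbon of a methyl group, and C7, the carbon of a formyl group. C7 bears one hydrogen and a double bond to oxygen. The two ring double bonds are C6-C3 and C9-C2, and the single bond C3-C9 joins them. C6, C3 and C9 each bear one hydrogen, and C2 bears a chlorine atom.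

C5 and C6 are ring neighbours, and these are the two atoms that the formyl carbon C7 links to in turn. C7 keeps its hydrogen and its oxygen. Its one bond to the ring is C7-C5 in the reactant and C7-C6 in the product. The four remaining changes all lie in the ring. C6-C3 drops to a single bond, and C9-C2 drops to a single bond. C5-C2 rises to a double bond, and C3-C9 rises to a double bond. The chlorine on C2 and the methyl group on C5 stay on their atoms, and no atom enters or leaves, so reactant and product are isomers.

New in the product is C6 as the saturated ring atom and stereocentre, bearing its hydrogen and the formyl group, while C5, with the methyl group as its one substituent, is now an alkene carbon doubly bonded to the chlorine-bearing C2.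

B3LYP-D3(BJ)/def2-SVP for energies, geometries and harmonic frequencies alike, an ideal gas at 298.15 K and 1 atm; in this class one molecule passes through the saddle point, and barriers count from the reactant at its lowest located minimum. Added here are the changes in zero-point energy and thermal enthalpy and the entropy term, which is minus the temperature times the change in entropy. 14.0 kcal/mol in electronic energy, 13.7 kcal/mol in free energy: a correction of -0.3 kcal/mol. In the 145 reactions counted for this class the median correction is -0.6 kcal/mol, four in five from -1.4 kcal/mol to +0.1 kcal/mol; here it lies inside that range. What to try on a further reaction of the class: take off 0.6 kcal/mol, allow a margin of 0.8 kcal/mol; at least four cases in five stayed inside that. What the median correction gives here, 13.4 kcal/mol, misses the computed 13.7 kcal/mol by 0.3 kcal/mol: inside the margin.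

How often such an estimate holds was counted on some computed cases of the class; for further cases it may hold less often.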